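The exam question asks us to follow the step `CC(C)(C)[C@@H:5]([CH:8]=[CH2:2])[O:9][C:6](C(F)(F)F)=[NH:3]>>CC(C)(C)/[CH:5]=[CH:8]/[CH2:2][NH:3][C:6](C(F)(F)F)=[O:9]` along its path from the reactant end to the product end, and to state where the transition state lies and how the bonds change on the way.

Start with what the drawing shows. C5 carries the oxygen O9, a tert-butyl group, one hydrogen and the vinyl unit made of C8 and C2, and it is drawn as a stereocentre. C8 is bonded to C5 and joined by a double bond to C2, a methylene end. O9 links C5 to C6. C6 carries a trifluoromethyl group and is joined by a double bond to N3, which holds one hydrogen. Reading along the chain gives N3, C6, O9, C5, C8, C2: six atoms, with N3 at one end and C2 at the other.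

The right-hand side of the drawing holds the same six atoms in a new arrangement. C2 now carries N3, and C6 carries a double bond to O9. The tert-butyl group sits on C5, which is now an alkene carbon and no stereocentre, and the new double bond is drawn with the tert-butyl group trans to C2. One bond forms and one breaks: N3-C2 is the new bond, and O9-C5 is lost. The other four change their order as drawn: C6-O9 rises to a double bond, N3-C6 drops to a single bond, C5-C8 rises to a double bond, and C8-C2 drops to a single bond. The tert-butyl and trifluoromethyl groups stand outside these changes.

The step drawn here, read from left to right, is a [3,3]-sigmatropic rearrangement of an allylic imidate to an amide (the Overman type).

In the calculation, the reacting atoms at the transition state form a ring of six atoms, in the shape of a chair.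

Next, the conventions for the numbers. Here, what follows is electronic energy at B3LYP-D3(BJ)/def2-SVP in the gas phase wherever nothing else is named, with each barrier counted from the minimum at the reactant end of the path. The bond orders are of Wiberg's kind, in the IAO basis and the charges are IAO charges.

The drawing leaves several matters open. Where on the path does the transition state lie? How high is the barrier? Do the bonds change together or one after the other?

Take the position of the saddle point. The transition state comes at 42% of the stretch of the path in which the bonds change. Judged by how far the bond changes have come, the transition state is central. The pair to watch there is N3-C2 and O9-C5: 42% into the stretch of the path in which the bonds change, the electronic energy at B3LYP-D3(BJ)/def2-SVP in the gas phase stands at 29.3 kcal/mol above the minimum at the reactant end of the path; N3-C2 is 2.27 Å long (bond order 0.27), O9-C5 is 2.05 Å long (0.32).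

Now the height of the climb. The calculation gives a 29.3 kcal/mol barrier in electronic energy above the minimum at the reactant end of the path at B3LYP-D3(BJ)/def2-SVP in the gas phase. Right beside it stands a 34.7 kcal/mol barrier in electronic energy above the minimum at the reactant end of the path at ωB97M-V/def2-TZVP//B3LYP-D3(BJ)/def2-SVP in the gas phase.

Next comes the matter of sequence. Along the path the bonds change in one stage. Within that stage, along the path O9-C5 changes before N3-C2. O9-C5 is half changed at 33% of the stretch of the path in which the bonds change, and N3-C2 is half changed at 58% of that stretch.

The next place to look is the same pair on the other side of the saddle point, towards the close of the stretch. 98% into the stretch of the path in which the bonds change, the electronic energy at B3LYP-D3(BJ)/def2-SVP in the gas phase stands at 5.2 kcal/mol above the minimum at the reactant end of the path; N3-C2 is 1.53 Å long (bond order 0.91), O9-C5 is 2.51 Å long (0.02). The point at 98% of that stretch is not the path's end: its energy stands 23.3 kcal/mol above the minimum at the product end of the path. The step as drawn has a reaction energy of -18.1 kcal/mol in electronic energy between the minima at the two ends of the path at B3LYP-D3(BJ)/def2-SVP in the gas phase.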